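A: Start with the drawing, `C[C:7](C)=[N:9][C@H:8](O)[N:3](C)C`. C8 carries a hydroxyl group, one hydrogen, the dimethylamino nitrogen N3 and the imine nitrogen N9. C7 carries two methyl groups and a double bond to N9.

B: And the product, `C[C:7](C)(/[N:9]=[CH:8]/O)[N:3](C)C`?

A: There N3 sits on C7 beside the two methyl groups. So N3-C7 forms and C8-N3 breaks. C7-N9 drops to a single bond and C8-N9 rises to a double bond. The reacting atoms C7, N9, C8 and N3 make a ring of four atoms at the transition state.

B: What would one expect from that alone?

A: The forecaster reasoned that a single cyclic transition state could carry both changes. It thought that full separation into ions would be prohibitive in the gas phase, so it expected one continuous motion with no intermediate.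

B: And the cost?

A: The forecaster judged a shift through so small a ring to be intrinsically costly. It reasoned that the lone pair on N3 should ease the attack on C7, and that the hydroxyl group should steady the positive character building at C8.

B: Where on the path would the top lie?

A: The forecaster assumed that what reactant and product each offer in stability would roughly cancel, so it expected a top close to the middle.

B: And the sequence of the two bonds to N3?

A: The forecaster thought that C8 should readily release N3 thanks to the hydroxyl group. It expected the new bond to the doubly methylated carbon to come afterwards.

B: Then walk the path. Conventions, please.

A: For the energies, the level is B3LYP-D3(BJ)/def2-SVP in the gas phase and the energies are given in electronic energy, unless something else is named; a barrier is counted from the minimum at the reactant end of the path. For the bonds, the bond orders are of Wiberg's kind, in the IAO basis.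

B: Where do the two bonds to N3 stand at the start of the stretch?

A: The calculation gives this starting position: 1% into the stretch of the path in which the bonds change, the electronic energy at B3LYP-D3(BJ)/def2-SVP in the gas phase stands at 32.4 kcal/mol above the minimum at the reactant end of the path; N3-C7 is 2.36 Å long (bond order 0.06), C8-N3 is 1.50 Å long (0.93).

B: Next I would look at the top itself. How high is it?

A: The calculation gives a barrier of 48.3 kcal/mol in electronic energy above the minimum at the reactant end of the path at B3LYP-D3(BJ)/def2-SVP in the gas phase. On the same geometries it gives a barrier of 47.1 kcal/mol in electronic energy above the minimum at the reactant end of the path at ωB97M-V/def2-TZVP//B3LYP-D3(BJ)/def2-SVP in the gas phase.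

B: How does that sit against the forecast?

A: On the height: the blind forecast of 38.0 kcal/mol for the barrier in electronic energy above the minimum at the reactant end of the path at B3LYP-D3(BJ)/def2-SVP in the gas phase came out 10.3 kcal/mol too low.

B: And the place of the top?

A: By the calculation, the transition state comes at 42% of the stretch of the path in which the bonds change. On the position: the blind forecast that the transition state would be central holds: judged by how far the bond changes have come, the transition state is central.

B: Now past the top. What do N3 and its two carbon partners look like there?

A: On the product side, 76% into the stretch of the path in which the bonds change, the electronic energy at B3LYP-D3(BJ)/def2-SVP in the gas phase stands at 40.5 kcal/mol above the minimum at the reactant end of the path; N3-C7 is 1.57 Å long (bond order 0.88), C8-N3 is 2.00 Å long (0.28).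

B: Which of the two bonds changes when?

A: In the calculation, N3-C7 is half changed at 37% of the stretch of the path in which the bonds change, and C8-N3 is half changed at 63% of that stretch. On the sequence: the blind forecast that C8-N3 would change before N3-C7 along the path does not hold: along the path C8-N3 lags behind N3-C7.

B: And does the path show anything like a pause between them?

A: On the shape of the path: the forecast that the path would run in one stage holds: along the path the bonds change in one stage.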